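The isopropyl member: `CC(C)[C:3](C)=[C:1]=O.CC(C)[CH:4]=[O:2]>>CC(C)[C@@:3]1(C)[C:1](=O)[O:2][C@@H:4]1C(C)C`

The methoxycarbonyl member: `CC(C)[C:3](C)=[C:1]=O.COC(=O)[CH:4]=[O:2]>>COC(=O)[C@H:4]1[C@:3](C)(C(C)C)[C:1](=O)[O:2]1`

Each of the two reactions drawn here, read from left to right, is a [2+2] cycloaddition of a ketene with a carbonyl compound to a beta-lactone.

The ketene is the same in both reactions: C1 is double-bonded to C3 and to its own oxygen, and C3 carries a methyl group and an isopropyl group. The bond changes are the same too. Two bonds form, C3-C4 and C1-O2. No pair of atoms is parted: C3-C1 drops to a single bond, and C4-O2 drops to a single bond. The partner in each case is an aldehyde, with C4 as the carbonyl carbon, O2 as its oxygen and one hydrogen on C4. In the isopropyl member, C4 also carries an isopropyl group, a second one besides the group on C3. In the methoxycarbonyl member, C4 carries a methoxycarbonyl group instead, an ester whose carbonyl carbon is bonded directly to C4 and whose own carbonyl takes no part in the bond changes. This is the one group that differs, and it sits directly on C4, an atom that gains a bond. Each product is a four-membered ring of C1, O2, C4 and C3. C1 keeps its outer oxygen as the lactone carbonyl, C3 holds the methyl and isopropyl groups, and C4 holds the hydrogen and the varied group.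

Which barrier is the lower is said only for gaps over 1.0 kcal/mol; both media are asked on one set of geometries, optimised in the gas phase; every barrier below is an electronic energy at B3LYP-D3(BJ)/def2-SVP; either member's barrier starts from the separated molecules.

In the gas phase one finds a barrier of 21.4 kcal/mol for the isopropyl member and of 17.2 kcal/mol for the methoxycarbonyl member; between the two lies a gap of 4.2 kcal/mol, the methoxycarbonyl member being the lower.

The isopropyl member's barrier stands at 22.1 kcal/mol and the methoxycarbonyl member's at 16.9 kcal/mol in a conductor-like polarizable continuum model of acetonitrile; between the two lies a gap of 5.2 kcal/mol, the methoxycarbonyl member being the lower.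

With the change of medium the isopropyl member's barrier moves by +0.7 kcal/mol and the methoxycarbonyl member's by -0.3 kcal/mol; with its sign, as the methoxycarbonyl member's barrier less the isopropyl member's, the gap reads -4.2 kcal/mol and then -5.2 kcal/mol: a move of 1.0 kcal/mol.

Among 455 counted pairs that 355 reactions of the class form, a gap moves by 0.7 kcal/mol in the median where a barrier moves by 0.9 kcal/mol (sizes alone), and by 1.5 kcal/mol or less in eight pairs of ten; of the 332 pairs whose gap is called in the gas phase, the order is kept in the conductor-like model of acetonitrile by 306, turned round by 5 and too close to call for 21; this pair is one of those counted.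

If a further pair of this class is in question, the estimate of the gap in the conductor-like model of acetonitrile is the gap in the gas phase, to within 1.5 kcal/mol in eight cases of ten; the barriers themselves move somewhat further: 0.9 kcal/mol in the median against 0.7 kcal/mol, less than twice as far; these numbers are on the change of medium alone, not on how true the continuum model is.

For this pair the gap's move is 1.0 kcal/mol: within the 1.5 kcal/mol of eight in ten; the methoxycarbonyl member has the lower barrier in the gas phase and in the conductor-like model of acetonitrile alike: the order holds.

How often such an estimate holds was counted on some computed cases of the class; for further cases it may hold less often.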